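`Fc1cccc([N:2]=[N+:5]=[N-:3])c1.C/[CH:1]=[CH:8]\OC(F)(F)F`

The bonds I have to make are N2-C8 and N3-C1, in this step: `Fc1cccc([N:2]=[N+:5]=[N-:3])c1.C/[CH:1]=[CH:8]\OC(F)(F)F>>C[C@@H:1]1[N:3]=[N:5][N:2](c2cccc(F)c2)[C@@H:8]1OC(F)(F)F`. The step drawn here, read from left to right, is a 1,3-dipolar cycloaddition of an azide to an alkene. I read the azide. N2 carries the aryl ring with its fluorine. N5 is the middle nitrogen and bears the formal plus charge. N3 is the terminal nitrogen and bears the formal minus charge. Now the alkene. C1 and C8 are joined by the double bond. C1 carries the methyl group and one hydrogen. C8 carries the trifluoromethoxy group and one hydrogen. So N2, with its ring, goes onto C8, with its oxygen. N3 goes onto C1, with its methyl. That settles the connectivity. Neither starting molecule loses an atom. N2-N5 drops to a single bond. C8-C1 drops to a single bond. N3-N5 is drawn double on both sides. The drawn product holds a five-membered ring with three nitrogens and two carbons. Its formal charges are gone, and C1 and C8 are both stereocentres. So much for the structures.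

Now I fix my terms: what follows is electronic energy at B3LYP-D3(BJ)/def2-SVP in the gas phase, with each barrier counted from the complex of the two partners, wherever nothing else is named. By bond order is meant the Wiberg bond order in the IAO basis, by charge the IAO charge. I follow the path from the reactant end. The path has a single stage. On the climb I look at N2 and C8, and at N3 and C1. The point at 26% of the stretch of the path in which the bonds change has an electronic energy at B3LYP-D3(BJ)/def2-SVP in the gas phase of 20.1 kcal/mol above the complex of the two partners, with 2.32 Å for N2-C8 (bond order 0.17), 2.24 Å for N3-C1 (0.22).

Now I locate the top. Where does the transition state lie? The transition state is reached at 40% of the stretch of the path in which the bonds change. How high does it stand? The calculation gives a barrier of 22.1 kcal/mol in electronic energy above the complex of the two partners at B3LYP-D3(BJ)/def2-SVP in the gas phase. Beside that number stands a barrier of 26.3 kcal/mol in electronic energy above the complex of the two partners at ωB97M-V/def2-TZVP//B3LYP-D3(BJ)/def2-SVP in the gas phase. How far have the bond changes come there? Judged by how far the bond changes have come at the transition state, 35% on average (under 40% early, over 60% late), the transition state is early; the per cent of the stretch says where it lies on the way, which is another measure.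

I commit to that and go on. I look once more at N2-C8 and N3-C1. The point at 73% of the stretch of the path in which the bonds change has an electronic energy at B3LYP-D3(BJ)/def2-SVP in the gas phase of 8.1 kcal/mol above the complex of the two partners, with 1.88 Å for N2-C8 (bond order 0.66), 1.68 Å for N3-C1 (0.83). The path goes on beyond the point at 73% of that stretch: the energy there is still 31.0 kcal/mol above the minimum at the product end of the path. The step has a reaction energy that comes to -22.9 kcal/mol in electronic energy between the minima at the two ends of the path at B3LYP-D3(BJ)/def2-SVP in the gas phase.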